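What number should I quote as the barrier of this step, when so many can be given?

Look first at what sits on the reacting atoms in `c1ccc([C:7]#[N+:5][CH2-:8])cc1.C1CC1[C:1]#[CH:6]>>c1ccc([C:7]2=[N:5][CH2:8][CH:6]=[C:1]2C2CC2)cc1`. C7 carries a phenyl ring and is joined to N5, which bears the formal positive charge. N5 is joined to C8, a methylene end with the formal negative charge. In the alkyne, C1 carries a cyclopropyl group and C6 carries only a hydrogen. C7-C1 forms as a new bond, and C8-C6 forms as another. The product holds a five-membered ring.

The step drawn here, read from left to right, is a 1,3-dipolar cycloaddition of a nitrile ylide to an alkyne.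

Before any calculation, here is how a forecaster who saw only the structures thought it through. The forecaster reasoned that the phenyl group on C7 would delocalize charge only modestly. It reasoned that the dipole would stay high in energy and eager to react. The forecaster thought the cyclopropyl group on C1 would do little to lower the empty orbital of the alkyne. It judged that this would not be an ideal match for the filled orbital of the dipole. The plain terminal alkyne was expected to be a stiffer partner than an alkene. Two strong new bonds should replace one alkyne pi bond and the weak charge-separated ylide arrangement. The forecaster concluded that the step would run strongly downhill.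

Now for the numbers, and first the convention: energies are given in electronic energy at ωB97M-V/def2-TZVP//B3LYP-D3(BJ)/def2-SVP in the gas phase and a barrier is counted from the separated molecules, unless something else is named. The calculation arrives at a barrier of 8.6 kcal/mol at ωB97M-V/def2-TZVP//B3LYP-D3(BJ)/def2-SVP in the gas phase, in electronic energy, above the separated molecules. The blind forecast of 9.0 kcal/mol for the barrier in electronic energy above the separated molecules at ωB97M-V/def2-TZVP//B3LYP-D3(BJ)/def2-SVP in the gas phase lies 0.4 kcal/mol over the calculated value and counts as a hit.

Next, change the kind of energy, starting from that bare electronic value and taking one term at a time. With zero-point energy included, the saddle point stands at a barrier of 9.3 kcal/mol at ωB97M-V/def2-TZVP//B3LYP-D3(BJ)/def2-SVP in the gas phase, in electronic energy with zero-point energy, above the separated molecules. Enthalpy brings a barrier of 9.1 kcal/mol at ωB97M-V/def2-TZVP//B3LYP-D3(BJ)/def2-SVP in the gas phase, in enthalpy, above the separated molecules. Free energy comes next, with a barrier of 21.3 kcal/mol at ωB97M-V/def2-TZVP//B3LYP-D3(BJ)/def2-SVP in the gas phase, in free energy (harmonic, 1 atm), above the separated molecules. The low modes after Grimme bring a barrier of 22.3 kcal/mol at ωB97M-V/def2-TZVP//B3LYP-D3(BJ)/def2-SVP in the gas phase, in free energy (low modes after Grimme, 1 atm), above the separated molecules.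

A standard state says at what concentration of dissolved species, or at what pressure of a gas, a free energy is counted. With the molar standard state, the harmonic treatment yields a barrier of 19.4 kcal/mol at ωB97M-V/def2-TZVP//B3LYP-D3(BJ)/def2-SVP in the gas phase, in free energy (harmonic, 1 M), above the separated molecules. The same standard state with the low modes after Grimme yields a barrier of 20.4 kcal/mol at ωB97M-V/def2-TZVP//B3LYP-D3(BJ)/def2-SVP in the gas phase, in free energy (low modes after Grimme, 1 M), above the separated molecules.

Now keep the geometries and change the level instead. The barrier in electronic energy above the separated molecules in the gas phase, always with the saddle point and the minima on both sides as optimised at B3LYP-D3(BJ)/def2-SVP, comes to 5.9 kcal/mol at B3LYP-D3(BJ)/def2-SVP, 4.4 kcal/mol at B3LYP-D3(BJ)/6-31G(d), 9.2 kcal/mol at M06-2X/def2-TZVP, 8.9 kcal/mol at ωB97X-D/6-311+G(d,p) and 8.6 kcal/mol at ωB97M-V/def2-TZVP. Measured against the level of the geometries, going from B3LYP-D3(BJ)/def2-SVP to B3LYP-D3(BJ)/6-31G(d)//B3LYP-D3(BJ)/def2-SVP, in electronic energy in the gas phase, lowers the barrier, counted from the separated molecules, by 1.5 kcal/mol. Going from B3LYP-D3(BJ)/def2-SVP to M06-2X/def2-TZVP//B3LYP-D3(BJ)/def2-SVP, in electronic energy in the gas phase, raises the barrier, counted from the separated molecules, by 3.3 kcal/mol. Going from B3LYP-D3(BJ)/def2-SVP to ωB97X-D/6-311+G(d,p)//B3LYP-D3(BJ)/def2-SVP, in electronic energy in the gas phase, raises the barrier, counted from the separated molecules, by 3.0 kcal/mol.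

Last, look at where the step leads. The path closes with a reaction energy of -90.3 kcal/mol at ωB97M-V/def2-TZVP//B3LYP-D3(BJ)/def2-SVP in the gas phase, in electronic energy, between the minima at the two ends of the path. The path also shows a reaction energy of -85.6 kcal/mol at B3LYP-D3(BJ)/def2-SVP in the gas phase, in electronic energy, between the minima at the two ends of the path. The separated partners show a reaction energy of -95.0 kcal/mol at ωB97M-V/def2-TZVP//B3LYP-D3(BJ)/def2-SVP in the gas phase, in electronic energy, between the separate, relaxed molecules of the two sides. For the energy of the whole step, the blind forecast of -66.0 kcal/mol for the reaction energy in electronic energy between the separate, relaxed molecules of the two sides at ωB97M-V/def2-TZVP//B3LYP-D3(BJ)/def2-SVP in the gas phase lies 29.0 kcal/mol over the calculated value.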